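I start with the drawing: `C1CCCC1C[N:7](C[C@@H](Oc1c2nc(N)ccc2ccc1)C)CCC[CH2:6][Br:5]>>c1ccc2c(nc(N)cc2)c1O[C@@H](C)C[N+:7]1(CCC[CH2:6]1)CC1CCCC1.[Br-:5]`. N7 is a tertiary amine nitrogen. It carries a cyclopentylmethyl group, a branch that bears a methyl group and an ether oxygen on an aminoquinoline, and a four-carbon chain. C6 is the methylene end of that chain and carries Br5. Three methylene groups separate C6 from N7. Two bonds change. N7-C6 forms. C6-Br5 breaks. The product is a cation with a five-membered ring, beside a bromide anion.

The step is a displacement of bromide by an amine of the same chain, which closes a ring.

What should this cost? The forecaster reasoned that a neutral molecule would be pulling apart into a cation and an anion. It thought that this separation would be costly, with only the attraction between the two charges to offset it. The forecaster expected the tether to bend the approach away from a straight line and to cost some orbital overlap. It judged that the alkyl groups on nitrogen would help and that bromide would be a good leaving group. The forecaster pictured a transition state with the carbon-bromine bond heavily stretched and the new nitrogen-carbon bond substantially formed.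

Now I turn to the saddle point. The optimised structure has lengths of 2.11 Å for N7-C6 and 2.45 Å for C6-Br5 at the saddle point. The guess of 2.08 Å for N7-C6 came out 0.03 Å too short. On the breaking bond, the forecast of 2.60 Å for C6-Br5 proved 0.15 Å too long. For scale, I set beside these C6-Br5 measuring 1.96 Å at the start of the path and N7-C6 measuring 1.53 Å at the path's product end.

Next I want the bonding there. Wiberg bond orders come from GFN2-xTB. I read a bond order of 0.30 for N7-C6 in the transition structure and a bond order of 0.57 for C6-Br5.

Now the height. Behind the structures and energies stands a neural network potential, OrbMol v2. The scale is gas-phase electronic energy, from the starting minimum, except where stated. The step needs a barrier of 18.3 kcal/mol. The blind forecast of 25.0 kcal/mol for the barrier ended up 6.7 kcal/mol too high. A single starting conformer stands behind the barrier.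

One question remains: the balance of the step. I get a -8.3 kcal/mol reaction energy, between the minima at either end, with the products together as an ion pair. The potential was built to copy ωB97M-V in def2-TZVPD.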